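`CC[CH:8]=[N+:3]=[N-:7].CCOC(=O)[C:6]#[CH:4]`

Two new bonds have to be made, C8-C6 and N7-C4, and the drawing breaks no bond outright. The reaction as drawn is `CC[CH:8]=[N+:3]=[N-:7].CCOC(=O)[C:6]#[CH:4]>>CCOC(=O)[C:6]1=[CH:4][N:7]=[N:3][C@H:8]1CC`. On the left stands the diazo compound `CC[CH:8]=[N+:3]=[N-:7]`, with its chain of three atoms C8, N3 and N7. C8 carries an ethyl group and a hydrogen, N3 carries the formal plus charge, and N7, the outer nitrogen, carries the formal minus charge. Its partner is the alkyne `[CH:4]#[C:6]C(=O)OCC`: C6 carries the ester group and C4 carries a hydrogen. On the right stands `CCOC(=O)[C:6]1=[CH:4][N:7]=[N:3][C@H:8]1CC`, a ring of five atoms, C6, C4, N7, N3 and C8, with both formal charges gone. C8-N3 is drawn double on the left and single on the right, so C8-N3 drops to a single bond. C6-C4 is drawn triple on the left and double on the right. The ester group stays on C6 and the ethyl group stays on C8.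

The step drawn here, read from left to right, is a 1,3-dipolar cycloaddition of a diazo compound to an alkyne.

A chemist planning this step wants to know a few things. Where on the path does the transition state lie, how high is it, and how far have the bond changes come there? And what does the reaction energy come to once the ring stands?

Energies are given in electronic energy at B3LYP-D3(BJ)/def2-SVP in the gas phase and a barrier is counted from the complex of the two partners, unless something else is named. Charges are IAO charges and bond orders are Wiberg bond orders in the IAO basis.

On the path, the atoms to watch are C8 and C6 on the one side, N7 and C4 on the other. 2% into the stretch of the path in which the bonds change, the electronic energy at B3LYP-D3(BJ)/def2-SVP in the gas phase stands at 5.9 kcal/mol above the complex of the two partners; C8-C6 is 2.66 Å long (bond order 0.06), N7-C4 is 2.55 Å long (0.09).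

Where does the transition state lie? The transition state lies at 33% of the stretch of the path in which the bonds change. How high is it? The climb to it comes out as a barrier of 12.1 kcal/mol in electronic energy above the complex of the two partners at B3LYP-D3(BJ)/def2-SVP in the gas phase. Beside that figure stands a barrier of 13.3 kcal/mol in electronic energy above the complex of the two partners at ωB97M-V/def2-TZVP//B3LYP-D3(BJ)/def2-SVP in the gas phase.

How far have the bond changes come at that point? Judged by how far the bond changes have come at the transition state, 25% on average (under 40% early, over 60% late), the transition state is early; the per cent of the stretch says where it lies on the way, which is another measure. The path runs in one stage.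

Now the same two pairs of atoms again, C8 with C6 and N7 with C4. 74% into the stretch of the path in which the bonds change, the electronic energy at B3LYP-D3(BJ)/def2-SVP in the gas phase stands at 16.4 kcal/mol below the complex of the two partners; C8-C6 is 1.79 Å long (bond order 0.81), N7-C4 is 1.79 Å long (0.81).

The path goes on beyond the point at 74% of that stretch: the energy there is still 39.5 kcal/mol above the minimum at the product end of the path. The calculation gives a reaction energy of -55.9 kcal/mol in electronic energy between the minima at the two ends of the path at B3LYP-D3(BJ)/def2-SVP in the gas phase.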